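The question set is to follow the reaction `C/[N+:6]([CH2-:3])=[CH:5]/c1ccccc1.C[C:2]#[CH:9]>>C[N:6]1[CH2:3][CH:9]=[C:2](C)[C@H:5]1c1ccccc1` along its path from the two partners, and to state where its transition state lies and how high it stands.

Five atoms make up the ring in which the bonds change: C3, N6 and C5 of `[CH2-:3]/[N+:6](C)=[CH:5]\c1ccccc1`, and C2 and C9 of `[CH:9]#[C:2]C`. In the first partner, N6 carries a methyl group and the positive formal charge, C3 is a methylene end with the negative formal charge, and C5 bears a hydrogen and the phenyl ring and is joined to N6 by a double bond. In the second partner, C2 carries a methyl group and C9 a hydrogen, and a triple bond joins the two.

Comparing the two sides of the reaction, two bonds must form: C5-C2 and C3-C9. Each of them joins an end of the first partner to an end of the second, so a ring closes. C5-N6 drops to a single bond, and C2-C9 stands as a double bond in the drawn product. That product has a five-membered ring holding N6 with its methyl group, C3 as a methylene, C9 and C2 with their double bond, and C5 as a stereocentre bearing the phenyl ring. It carries no formal charges.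

As drawn, from left to right, this step is a 1,3-dipolar cycloaddition of an azomethine ylide to an alkyne.

The place of the transition state and its height remain to be settled from the path. Here the level is B3LYP-D3(BJ)/def2-SVP in the gas phase, energies are told in electronic energy and a barrier is measured from the complex of the two partners, save where something else is named. By bond order is meant the Wiberg bond order in the IAO basis, by charge the IAO charge.

The distances to follow are those from C5 to C2 and from C3 to C9. 2% of the way along the stretch of the path in which the bonds change, the electronic energy at B3LYP-D3(BJ)/def2-SVP in the gas phase lies 3.7 kcal/mol above the complex of the two partners; C5-C2 measures 2.85 Å (bond order 0.06), C3-C9 measures 2.65 Å (0.08).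

Where does the transition state lie? The transition state is reached at 26% of the stretch of the path in which the bonds change.

How high does it stand? The calculation gives a barrier of 7.1 kcal/mol above the complex of the two partners, in electronic energy at B3LYP-D3(BJ)/def2-SVP in the gas phase. Beside it stands a barrier of 8.6 kcal/mol above the complex of the two partners, in electronic energy at ωB97M-V/def2-TZVP//B3LYP-D3(BJ)/def2-SVP in the gas phase.

How far have the two forming bonds changed at the transition state? At the transition state the two forming bonds stand, on average, at 22% of their change in bond order; under 40% counts as early and over 60% as late, so it is early; the per cent of the stretch measures something else, the place on the way. Along the path the bonds change in one stage.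

The next place to look is again the pair C5 and C2 and the pair C3 and C9. 48% of the way along the stretch of the path in which the bonds change, the electronic energy at B3LYP-D3(BJ)/def2-SVP in the gas phase lies 1.2 kcal/mol below the complex of the two partners; C5-C2 measures 2.37 Å (bond order 0.43), C3-C9 measures 1.99 Å (0.63). The path goes on beyond the point at 48% of that stretch: the energy there is still 73.9 kcal/mol above the minimum at the product end of the path. For the step as a whole, the computed figure is a reaction energy of -75.1 kcal/mol between the minima at the two ends of the path, in electronic energy at B3LYP-D3(BJ)/def2-SVP in the gas phase.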